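What barrier and reaction energy does each level of theory give, on one set of optimised geometries, for the step `CC(C)/[CH:7]=[S+:3]/[O-:1].CC(=O)[C:4]#[CH:6]>>CC(=O)[C:4]1=[CH:6][O:1][S:3][C@H:7]1C(C)C`?

The ring of atoms in which the bonds change holds five atoms at the saddle point: C7, S3, O1, C6 and C4. The step drawn here, read from left to right, is a 1,3-dipolar cycloaddition of a sulfine (a thiocarbonyl oxide) to an alkyne. Two new bonds appear: C7-C4 joins the sulfine carbon, which bears the isopropyl group, to the alkyne carbon that bears the acetyl group, and O1-C6 joins the sulfine oxygen to the terminal alkyne carbon. C7-S3 drops to a single bond. C4-C6, drawn as a triple bond in the alkyne, stands as a double bond in the product.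

The saddle point and the minima on both sides were optimised at B3LYP-D3(BJ)/def2-SVP, and each further level named here is a single point on those geometries. Two questions are open. How high is the barrier at the level of the geometries, and how far from that number does each further level stand?

Unless something else is named, an energy here is an electronic energy at B3LYP-D3(BJ)/def2-SVP in the gas phase, and a barrier is counted from the separated molecules. The calculation starts from a 4.7 kcal/mol barrier in electronic energy above the separated molecules at B3LYP-D3(BJ)/def2-SVP in the gas phase. Between the two ends of the step lies a -75.2 kcal/mol reaction energy in electronic energy between the separate, relaxed molecules of the two sides at B3LYP-D3(BJ)/def2-SVP in the gas phase.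

The next two levels share the basis set of the optimisation. One single point returns a 13.6 kcal/mol barrier in electronic energy above the separated molecules at B3LYP/def2-SVP//B3LYP-D3(BJ)/def2-SVP in the gas phase. For the two ends of the step, it yields a -66.2 kcal/mol reaction energy in electronic energy between the separate, relaxed molecules of the two sides at B3LYP/def2-SVP//B3LYP-D3(BJ)/def2-SVP in the gas phase. Set against B3LYP-D3(BJ)/def2-SVP, B3LYP/def2-SVP//B3LYP-D3(BJ)/def2-SVP raises the barrier, counted from the separated molecules, by 8.9 kcal/mol, both in electronic energy in the gas phase.

What of the other functional on that basis set? Here the saddle point carries a 4.3 kcal/mol barrier in electronic energy above the separated molecules at PBE0-D3(BJ)/def2-SVP//B3LYP-D3(BJ)/def2-SVP in the gas phase. The two ends are separated by a -82.6 kcal/mol reaction energy in electronic energy between the separate, relaxed molecules of the two sides at PBE0-D3(BJ)/def2-SVP//B3LYP-D3(BJ)/def2-SVP in the gas phase. Set against B3LYP-D3(BJ)/def2-SVP, PBE0-D3(BJ)/def2-SVP//B3LYP-D3(BJ)/def2-SVP moves the barrier, counted from the separated molecules, by 0.4 kcal/mol, which counts as about the same, both in electronic energy in the gas phase.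

Then comes a pair of levels that share one functional and differ in basis set. The first of the pair has an 8.6 kcal/mol barrier in electronic energy above the separated molecules at M06-2X/6-31G(d)//B3LYP-D3(BJ)/def2-SVP in the gas phase. Its figure for the two ends is a -77.7 kcal/mol reaction energy in electronic energy between the separate, relaxed molecules of the two sides at M06-2X/6-31G(d)//B3LYP-D3(BJ)/def2-SVP in the gas phase. Set against B3LYP-D3(BJ)/def2-SVP, M06-2X/6-31G(d)//B3LYP-D3(BJ)/def2-SVP raises the barrier, counted from the separated molecules, by 3.9 kcal/mol, both in electronic energy in the gas phase.

The second of the pair has a 10.8 kcal/mol barrier in electronic energy above the separated molecules at M06-2X/6-311+G(d,p)//B3LYP-D3(BJ)/def2-SVP in the gas phase. For the two ends it yields a -71.1 kcal/mol reaction energy in electronic energy between the separate, relaxed molecules of the two sides at M06-2X/6-311+G(d,p)//B3LYP-D3(BJ)/def2-SVP in the gas phase. Set against B3LYP-D3(BJ)/def2-SVP, M06-2X/6-311+G(d,p)//B3LYP-D3(BJ)/def2-SVP raises the barrier, counted from the separated molecules, by 6.1 kcal/mol, both in electronic energy in the gas phase.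

The final level puts another functional on that same basis set. The saddle point now carries a 13.5 kcal/mol barrier in electronic energy above the separated molecules at ωB97X-D/6-311+G(d,p)//B3LYP-D3(BJ)/def2-SVP in the gas phase. Between the two ends lies a -68.7 kcal/mol reaction energy in electronic energy between the separate, relaxed molecules of the two sides at ωB97X-D/6-311+G(d,p)//B3LYP-D3(BJ)/def2-SVP in the gas phase. Set against B3LYP-D3(BJ)/def2-SVP, ωB97X-D/6-311+G(d,p)//B3LYP-D3(BJ)/def2-SVP raises the barrier, counted from the separated molecules, by 8.8 kcal/mol, both in electronic energy in the gas phase. Outside that comparison, ωB97M-V/def2-TZVP, which benchmarks usually find more accurate, gives this step a barrier of 16.4 kcal/mol and a reaction energy of -60.6 kcal/mol on the same geometries.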